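Question: for the fragmentation `C[CH2:2][CH2:1][NH:5][CH2:3][C:7](=O)O>>[NH+:5]([CH2-:3])=[CH2:1].C[CH2:2][C:7](=O)O`, how far does the computed barrier differ from one level of theory to another when the structures are kept?

Start with the groups around the reacting atoms in `C[CH2:2][CH2:1][NH:5][CH2:3][C:7](=O)O`. N5 is a secondary amine nitrogen and carries one hydrogen. On one side it is bonded to the methylene C1, which continues through the methylene C2 to a terminal methyl group. On the other side it is bonded to the methylene C3, and C3 bears the carboxylic acid carbon C7. The products are `[NH+:5]([CH2-:3])=[CH2:1]` and `C[CH2:2][C:7](=O)O`. In the acid fragment C7 is bonded to C2, so the carboxyl group has changed its carbon partner. Reading the two sides against each other, C3-C7 breaks, C1-C2 breaks, and C2-C7 forms. What remains is a fragment of three heavy atoms, C1, N5 and C3, drawn with a positive formal charge on N5 and a negative one on C3. As drawn, C1-N5 rises to a double bond. At the saddle point the reacting atoms C1, C2, C7, C3 and N5 form a ring of five atoms.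

The saddle point and the minima on both sides of it were optimised at B3LYP-D3(BJ)/def2-SVP, and the other levels are single points on those structures. Which way does each of the other levels shift the barrier, and by how much? How high is the barrier at each level? What does the step cost between its end points?

On conventions, unless something else is named, an energy here is an electronic energy at B3LYP-D3(BJ)/def2-SVP in the gas phase, and a barrier is counted from the minimum at the reactant end of the path.

The shifts come first. For the same functional with the dispersion term left out, in electronic energy in the gas phase, the change from B3LYP-D3(BJ)/def2-SVP to B3LYP/def2-SVP//B3LYP-D3(BJ)/def2-SVP raises the barrier, counted from the minimum at the reactant end of the path, by 2.5 kcal/mol. For the third level, in electronic energy in the gas phase, the change from B3LYP-D3(BJ)/def2-SVP to ωB97M-V/def2-TZVP//B3LYP-D3(BJ)/def2-SVP raises the barrier, counted from the minimum at the reactant end of the path, by 3.2 kcal/mol.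

Now the barriers themselves, in the same order of levels: keeping the structures of the saddle point and of the minima on both sides as B3LYP-D3(BJ)/def2-SVP gave them, the barrier in electronic energy above the minimum at the reactant end of the path in the gas phase is 84.0 kcal/mol at B3LYP-D3(BJ)/def2-SVP, 86.5 kcal/mol at B3LYP/def2-SVP and 87.1 kcal/mol at ωB97M-V/def2-TZVP.

The reaction energies take the same order. At the geometry's own level the calculation finds a reaction energy of 42.0 kcal/mol in electronic energy between the minima at the two ends of the path at B3LYP-D3(BJ)/def2-SVP in the gas phase. The first single point yields a reaction energy of 41.5 kcal/mol in electronic energy between the minima at the two ends of the path at B3LYP/def2-SVP//B3LYP-D3(BJ)/def2-SVP in the gas phase. The other single point has a reaction energy of 47.7 kcal/mol in electronic energy between the minima at the two ends of the path at ωB97M-V/def2-TZVP//B3LYP-D3(BJ)/def2-SVP in the gas phase.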